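Which bonds change in this step, and what is attached to the atoms that carry them?

Take the groups as drawn in `CC[CH2:5][C:1]1([N+:9](C)(C)[O-:8])CCC1>>CC[CH:5]=[C:1]1CCC1.C[N:9](C)[OH:8]`. The reactant is an amine oxide that holds a four-membered carbon ring. One ring carbon, C1, bears N9 and carries no hydrogen. N9 has a formal positive charge, two methyl groups and O8, an oxygen with a formal negative charge. Next to C1 stands C5, which bears an ethyl group, H5 and one further hydrogen. As drawn, from left to right, this step is a Cope elimination.

Now follow the atoms: two bonds break and one forms. H5 passes from C5 to O8, an atom that stands on the nitrogen attached to the neighbouring carbon: H5-C5 breaks and H5-O8 forms. C1-N9 breaks as well, in the same step, and C5-C1 rises to a double bond. The hydrocarbon product is propylidenecyclobutane, where C5 bears one hydrogen and C1 bears none. The other product is dimethylhydroxylamine, in which N9 and O8 have no formal charge.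

The zero of every barrier is the reactant at its lowest located minimum; all barriers rest on electronic energies from B3LYP-D3(BJ)/def2-SVP; the geometries are those optimised in the gas phase, and a solvent model enters by single-point energies on them. This step's barrier is 22.5 kcal/mol in the gas phase and 26.7 kcal/mol in a conductor-like polarizable continuum model of acetonitrile; the shift with the change of medium is +4.2 kcal/mol. With 86 steps of this class counted, a median shift of +4.5 kcal/mol is found, and a span of +2.5 kcal/mol to +5.6 kcal/mol for eight of ten; this step is not one of the counted; it lies within that span. Where a further step of this class comes in, the barrier in the gas phase plus 4.5 kcal/mol serves as the estimate of the one in the conductor-like model of acetonitrile; that estimate has a margin of 2.0 kcal/mol, the span's greatest distance from the median; the margin takes up the spread of the shift: how near a continuum model comes to a real solvent is another matter. Worked through for this step, 22.5 kcal/mol plus 4.5 kcal/mol equals 27.0 kcal/mol, while the conductor-like model of acetonitrile gives 26.7 kcal/mol; the two lie 0.3 kcal/mol apart, inside the margin; without the 4.5 kcal/mol of the rule the gap is 4.2 kcal/mol. This step's gas-phase barrier is better taken from ωB97M-V/def2-TZVP, which on the same geometries gives 32.1 kcal/mol.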